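`CC(C)/[CH:4]=[S+:8]/[O-:6].C[C:2]#[CH:7]>>CC(C)[C@H:4]1[S:8][O:6][C:2](C)=[CH:7]1`

`Clc1ccc(/[CH:4]=[S+:8]/[O-:6])cc1.C[C:2]#[CH:7]>>C[C:2]1=[CH:7][C@H:4](c2ccc(Cl)cc2)[S:8][O:6]1`

Read from left to right, both reactions drawn here are of one class: each is a 1,3-dipolar cycloaddition of a sulfine (a thiocarbonyl oxide) to an alkyne.

The isopropyl member and the 4-chlorophenyl member use the same alkyne, propyne, and the same sulfine core: a carbon C4 double-bonded to sulfur S8, with oxygen O6 on S8, drawn with a plus charge on S8 and a minus charge on O6. C4 also carries one hydrogen. In propyne, C2 carries the methyl group and C7 is the terminal carbon with its hydrogen. In both members, two bonds form: C4-C7 and O6-C2. C4-S8 drops to a single bond. C7-C2, a triple bond in propyne, is a double bond in the product. No atom is lost. The one group that is changed sits directly on C4, an atom of the new C4-C7 bond: the isopropyl member has an isopropyl group there, joined through its central carbon, and the 4-chlorophenyl member has a benzene ring there, with chlorine at the position opposite the point of attachment. Each product is a neutral five-membered ring of C4, S8, O6, C2 and C7, with the methyl group on C2 and with the changed group and a hydrogen on C4, a stereocentre.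

The two barriers have the same kind of zero: the separated molecules; the numbers compared are electronic energies in the gas phase; no structure is optimised anew for either level: the geometries are those of B3LYP-D3(BJ)/def2-SVP; gaps of 1.0 kcal/mol or less are left uncalled.

At B3LYP-D3(BJ)/def2-SVP the barrier is 10.7 kcal/mol for the isopropyl member and 9.6 kcal/mol for the 4-chlorophenyl member: the two lie 1.1 kcal/mol apart, and the 4-chlorophenyl member has the lower barrier.

At ωB97M-V/def2-TZVP, the isopropyl member has a barrier of 20.9 kcal/mol and the 4-chlorophenyl member one of 18.3 kcal/mol; the gap is 2.6 kcal/mol, and the lower barrier is the 4-chlorophenyl member's.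

With the change of level the isopropyl member's barrier moves by +10.2 kcal/mol and the 4-chlorophenyl member's by +8.7 kcal/mol; with its sign, as the 4-chlorophenyl member's barrier less the isopropyl member's, the gap reads -1.1 kcal/mol and then -2.6 kcal/mol: a move of 1.5 kcal/mol.

Taking the counted pairs of the class together, 562 pairs of 457 reactions, the median size of a barrier's move is 10.3 kcal/mol, that of a gap's move 0.5 kcal/mol; 1.1 kcal/mol or less is the move of eight gaps in ten; 276 of the pairs have a gap that is called at B3LYP-D3(BJ)/def2-SVP: at ωB97M-V/def2-TZVP the order is kept in 214 of these, turned round in none and too close to call in 62; this pair is one of those counted.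

Should a further pair of this class come up, the gap at ωB97M-V/def2-TZVP is usually found within 1.1 kcal/mol of the gap at B3LYP-D3(BJ)/def2-SVP; against a gap's 0.5 kcal/mol, a barrier's own median move is 10.3 kcal/mol: twice as much or more; none of these numbers says how accurate either level is.

For this pair the gap's move is 1.5 kcal/mol: beyond the 1.1 kcal/mol that covers eight cases of ten; and the order stands: the lower barrier is the 4-chlorophenyl member's at B3LYP-D3(BJ)/def2-SVP and at ωB97M-V/def2-TZVP.

How often such an estimate holds was counted on some computed cases of the class; for further cases it may hold less often.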